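A: The forecaster's first thought went to the end carbon of this reaction: `CC(C(C)(C)N[CH3:2])=[N+:3]=[CH-:7]>>CC1=[N:3][CH2:7][CH2:2]NC1(C)C`. It pictured C7 as a carbene-like centre with a filled orbital and an empty one.

B: What stands opposite that carbon in the drawing?

A: C2 is the methyl carbon on the amine nitrogen, and H2 is one of its hydrogens. N3 links C7 to a carbon that carries a methyl group. Next comes a carbon with two methyl groups, then the amine nitrogen. The drawn product is a ring of six atoms. C7-H2 and C2-C7 form, C2-H2 breaks, and C7-N3 drops to a single bond.

B: How did the forecaster divide the work between the two orbitals?

A: The forecaster reasoned that the empty orbital of C7 would take up H2 while its lone pair would build C2-C7. It thought the amine nitrogen would weaken C2-H2.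

B: And what did that imply for the height of the barrier?

A: The forecaster argued that N3 would stabilise C7 and would raise the barrier. It expected the weakened C2-H2 bond and the favourable geometry to hold the barrier down.

B: What about the saddle point itself?

A: The forecaster judged that the hydrogen transfer would dominate the reaction coordinate. It expected C2-H2 to be stretched and C7-H2 to stay the longer of the two. It concluded that the transition state would be central overall.

B: Then let us go to the calculation. What are its terms?

A: The level is ωB97M-V/def2-TZVP//B3LYP-D3(BJ)/def2-SVP in the gas phase and the energies are given in electronic energy, unless something else is named; a barrier is counted from the minimum at the reactant end of the path. The calculation gives a 33.7 kcal/mol barrier in electronic energy above the minimum at the reactant end of the path at ωB97M-V/def2-TZVP//B3LYP-D3(BJ)/def2-SVP in the gas phase. The blind forecast of 21.0 kcal/mol for the barrier in electronic energy above the minimum at the reactant end of the path at ωB97M-V/def2-TZVP//B3LYP-D3(BJ)/def2-SVP in the gas phase was 12.7 kcal/mol too low.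

B: What separates the two ends of the step?

A: The computed value is a -52.3 kcal/mol reaction energy in electronic energy between the minima at the two ends of the path at ωB97M-V/def2-TZVP//B3LYP-D3(BJ)/def2-SVP in the gas phase.

B: Now the bond that breaks. What are its lengths?

A: The optimised structures have C2-H2 at 1.10 Å at the reactant end of the path and C2-H2 at 1.45 Å at the transition state. The forecast of 1.30 Å for C2-H2 was 0.15 Å too short.

B: And the bond that H2 is heading for?

A: Here the calculation has C7-H2 at 1.21 Å and C7-H2 at 1.10 Å at the product end of the path. The blind forecast of 1.40 Å for C7-H2 at the transition state was 0.19 Å too long.

B: That leaves the new carbon-carbon bond.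

A: Its computed distances are C2-C7 at 2.30 Å and C2-C7 at 1.52 Å at the product end of the path. By bond order is meant the Wiberg bond order in the IAO basis, by charge the IAO charge, at B3LYP-D3(BJ)/def2-SVP.

B: With those terms settled, how far has each bond come?

A: The three bonds carry a bond order of 0.61 for C7-H2 at the transition state, a bond order of 0.41 for C2-C7 and a bond order of 0.32 for C2-H2. The remaining bond shows a bond order of 1.52 for C7-N3. C7-H2 has covered 65% of the way to its product bond order. C2-C7 has covered 41% of the way to its product bond order. C2-H2 has covered 67% of the way to its product bond order.

B: And the path as a whole?

A: The path has a single stage, and the three forming and breaking bonds have made 57% of their change in bond order on average at the transition state. The blind forecast that the transition state would be central holds: the saddle point is central.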